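I start where nothing has changed yet. Two separate molecules lie in front of me. One is `[CH:9]#[N+:6][NH-:7]`, a chain of three heavy atoms: C9 carries one hydrogen, N6 in the middle carries the formal positive charge, N7 at the other end carries one hydrogen and the formal negative charge. The other is `CC(C)(C)/[CH:4]=[CH:2]/[N+](=O)[O-]`. Its double bond joins C4 and C2. C4 holds the tert-butyl group. C2 holds the nitro group.

Now the product, `CC(C)(C)[C@@H:4]1[NH:7][N:6]=[CH:9][C@H:2]1[N+](=O)[O-]`. I read its ring atom by atom: C4, N7, N6, C9, C2, and back to C4. That is a ring of five atoms. I compare it with the two starting molecules. C9-C2 forms. N7-C4 forms. C2-C4 drops to a single bond. In the drawing, C9 and N6 end up joined by a double bond, and the formal charges on N6 and N7 are gone. The nitro group stays on C2, the tert-butyl group stays on C4, and both carbons become stereocentres.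

So the bookkeeping is clear. What stays open? How high is the barrier? Where on the path does the transition state lie? How long are the two new bonds at different places along the way, and what does the energy do there? Does the path show one stage or several?

I need conventions before I touch any number. For the energies, the level is B3LYP-D3(BJ)/def2-SVP in the gas phase and the energies are given in electronic energy, unless something else is named; a barrier is counted from the complex of the two partners. For the bonds, by bond order is meant the Wiberg bond order in the IAO basis.

I walk from the reactant end. I keep my eyes on the two gaps that have to close, the one at the nitro-bearing carbon and the one at the tert-butyl-bearing carbon. In the calculation, 24% into the stretch of the path in which the bonds change, the electronic energy at B3LYP-D3(BJ)/def2-SVP in the gas phase stands at 8.4 kcal/mol above the complex of the two partners; C9-C2 is 2.54 Å long (bond order 0.11), N7-C4 is 2.44 Å long (0.15).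

Next question: where is the top? According to the computed path, the transition state comes at 38% of the stretch of the path in which the bonds change. How does that place rate? The answer is that judged by how far the bond changes have come, the transition state is early. The reacting atoms form a ring of five atoms there. The height of the top comes out as a 9.8 kcal/mol barrier in electronic energy above the complex of the two partners at B3LYP-D3(BJ)/def2-SVP in the gas phase. On the same geometries, the second method yields a 10.1 kcal/mol barrier in electronic energy above the complex of the two partners at ωB97M-V/def2-TZVP//B3LYP-D3(BJ)/def2-SVP in the gas phase.

Is there any stop on the way, an intermediate with only one of the gaps closed? As for the shape, the path runs in one stage.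

When does each new bond pass the middle of its own change? For the carbon-carbon contact, C9-C2 reaches half of its change at 57% of the stretch of the path in which the bonds change. For the nitrogen-carbon contact, N7-C4 reaches half of its change at 55% of that stretch.

Now I move on beyond the top, toward the product end. I look again at the same two distances and at the energy relative to my zero. At this place, 77% into the stretch of the path in which the bonds change, the electronic energy at B3LYP-D3(BJ)/def2-SVP in the gas phase stands at 16.0 kcal/mol below the complex of the two partners; C9-C2 is 1.84 Å long (bond order 0.78), N7-C4 is 1.89 Å long (0.74).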